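`C[C:5](=[O:9])[O:1][C:2](=[O:7])[C:4](N)=O`

Two bonds have to break, C2-C4 and C2-O1, and one bond, C4-O9, forms. That is the whole job in the labelled reaction `C[C:5](=[O:9])[O:1][C:2](=[O:7])[C:4](N)=O>>[O+:7]#[C-:2].C[C:5]([O:9][C:4](N)=O)=[O:1]`.

Read the starting material `C[C:5](=[O:9])[O:1][C:2](=[O:7])[C:4](N)=O` from left to right. The acetyl carbon C5 carries the carbonyl oxygen O9 and the bridging oxygen O1. O1 is joined to C2, which bears its own oxygen O7 and is bonded to the amide carbon C4. C2 and O7 therefore sit between the acetate part and the amide part, and they are the atoms that leave as `[C-:2]#[O+:7]`. The other product is `C[C:5]([O:9][C:4](N)=O)=[O:1]`. In it C4 hangs on O9, the oxygen that was drawn as the acetyl carbonyl. As drawn, C5-O9 drops to a single bond, while C5-O1 rises to a double bond and C2-O7 to a triple bond. The acetate group thus hands over its other oxygen to C4 as C2 departs.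

At the saddle point five of the six labelled atoms form a ring, and a bond that changes lies outside that ring.

For somebody who wants to use such a result, the questions are plain. How high is the climb to this saddle point? What does each level of theory say about it, and how many kilocalories lie between the answers? What is the dispersion term worth here?

A convention comes ahead of any energy: the level is B3LYP-D3(BJ)/def2-SVP in the gas phase and the energies are given in electronic energy, unless something else is named; a barrier is counted from the minimum at the reactant end of the path.

Now the barriers, one level after another: with the saddle point and the minima on both sides kept as optimised at B3LYP-D3(BJ)/def2-SVP, the barrier in electronic energy above the minimum at the reactant end of the path in the gas phase comes to 50.8 kcal/mol at B3LYP-D3(BJ)/def2-SVP, 50.4 kcal/mol at B3LYP/def2-SVP and 48.7 kcal/mol at ωB97M-V/def2-TZVP.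

The reaction energies come next. The geometry's own level has a 10.1 kcal/mol reaction energy in electronic energy between the minima at the two ends of the path at B3LYP-D3(BJ)/def2-SVP in the gas phase. With the dispersion term left out, the calculation gives an 8.7 kcal/mol reaction energy in electronic energy between the minima at the two ends of the path at B3LYP/def2-SVP//B3LYP-D3(BJ)/def2-SVP in the gas phase. The third level yields a 3.2 kcal/mol reaction energy in electronic energy between the minima at the two ends of the path at ωB97M-V/def2-TZVP//B3LYP-D3(BJ)/def2-SVP in the gas phase.

Then the shifts of the barrier against the geometry's own level. As for the dispersion term, at B3LYP-D3(BJ)/def2-SVP, in electronic energy, the D3(BJ) dispersion term moves the barrier, counted from the minimum at the reactant end of the path, by 0.3 kcal/mol, which counts as about the same. For the third level, set against B3LYP-D3(BJ)/def2-SVP, ωB97M-V/def2-TZVP//B3LYP-D3(BJ)/def2-SVP lowers the barrier, counted from the minimum at the reactant end of the path, by 2.1 kcal/mol, both in electronic energy in the gas phase.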